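`C[CH:4]=[C:3]=O.BrC=[C:1]=[O:7]`

One ketene carries a methyl group on C4, next to C3; the other carries a bromine on the carbon next to C1, and C1 is doubly bonded to O7. The step as drawn is `C[CH:4]=[C:3]=O.BrC=[C:1]=[O:7]>>C[C@H:4]1[C:3](=O)[O:7]/[C:1]1=C/Br`. The step drawn here, read from left to right, is a [2+2] cycloaddition of two ketenes to a 4-alkylidene beta-lactone (the diketene type). The new bonds are C4-C1 and C3-O7, while C4-C3 and C1-O7 each drop to a single bond. The drawn product holds a four-membered ring with an exocyclic carbon-carbon double bond that bears the bromine.

The forecaster reasoned that the methyl group would raise the donor capacity of C4 and that the bromine would make C1 a good acceptor. It expected C4 to attack C1 first and O7 to close onto C3 afterwards. The forecaster pictured a twisted and polar transition state that should still cost energy in the gas phase. The forecaster argued that forming two sigma bonds from two pi bonds should release much energy. It expected the four-membered ring to give part of that back, and mistakenly expected the same of the loss of ketene character, which in fact favours the product. Ketenes were thought to be high-energy species, and the product should lie below the separated molecules.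

For the numbers that follow, energies are given in electronic energy at ωB97M-V/def2-TZVP//B3LYP-D3(BJ)/def2-SVP in the gas phase, unless something else is named, and a barrier is counted from the separated molecules. The calculation finds a 16.0 kcal/mol barrier in electronic energy above the separated molecules at ωB97M-V/def2-TZVP//B3LYP-D3(BJ)/def2-SVP in the gas phase. The blind forecast of 22.0 kcal/mol for the barrier in electronic energy above the separated molecules at ωB97M-V/def2-TZVP//B3LYP-D3(BJ)/def2-SVP in the gas phase was 6.0 kcal/mol too high.

Vibrational corrections come next, one kind of energy at a time. The first of them brings a 17.7 kcal/mol barrier in electronic energy with zero-point energy above the separated molecules at ωB97M-V/def2-TZVP//B3LYP-D3(BJ)/def2-SVP in the gas phase. Beside it stands a 16.9 kcal/mol barrier in enthalpy above the separated molecules at ωB97M-V/def2-TZVP//B3LYP-D3(BJ)/def2-SVP in the gas phase. Free energy is the next kind. Here the saddle point stands at a 30.2 kcal/mol barrier in free energy (harmonic, 1 atm) above the separated molecules at ωB97M-V/def2-TZVP//B3LYP-D3(BJ)/def2-SVP in the gas phase. A different treatment of the low modes is the next variation. It yields a 30.6 kcal/mol barrier in free energy (low modes after Grimme, 1 atm) above the separated molecules at ωB97M-V/def2-TZVP//B3LYP-D3(BJ)/def2-SVP in the gas phase. The standard state of a free energy for dissolved molecules is a fixed concentration of a mole per litre, in place of a fixed pressure. The two routes then arrive at a 28.3 kcal/mol barrier in free energy (harmonic, 1 M) above the separated molecules at ωB97M-V/def2-TZVP//B3LYP-D3(BJ)/def2-SVP in the gas phase and a 28.7 kcal/mol barrier in free energy (low modes after Grimme, 1 M) above the separated molecules at ωB97M-V/def2-TZVP//B3LYP-D3(BJ)/def2-SVP in the gas phase.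

The count can also start elsewhere. For the same saddle point this means a 19.3 kcal/mol barrier in electronic energy above the complex of the two partners at ωB97M-V/def2-TZVP//B3LYP-D3(BJ)/def2-SVP in the gas phase. The same saddle point also shows a 24.2 kcal/mol barrier in free energy (harmonic, 1 atm) above the complex of the two partners at ωB97M-V/def2-TZVP//B3LYP-D3(BJ)/def2-SVP in the gas phase.

Last comes where the step leads. The path ends with a reaction energy of -31.9 kcal/mol in electronic energy between the minima at the two ends of the path at ωB97M-V/def2-TZVP//B3LYP-D3(BJ)/def2-SVP in the gas phase. A second figure for the same two ends is a reaction energy of -30.3 kcal/mol in electronic energy between the minima at the two ends of the path at B3LYP-D3(BJ)/def2-SVP in the gas phase. Finally the calculation has a reaction energy of -35.2 kcal/mol in electronic energy between the separate, relaxed molecules of the two sides at ωB97M-V/def2-TZVP//B3LYP-D3(BJ)/def2-SVP in the gas phase. The blind forecast of -26.0 kcal/mol for the reaction energy in electronic energy between the separate, relaxed molecules of the two sides at ωB97M-V/def2-TZVP//B3LYP-D3(BJ)/def2-SVP in the gas phase was 9.2 kcal/mol too high.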